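`N#CC[C:6]1=[CH:2][C@H:5](c2ccccc2)[O:3][C:9](=O)[CH2:8]1`

C8-C9 breaks and C5-O3 breaks, and these are the two bonds lost; no bond forms between atoms that were apart. The new double bonds are made on links already present: C8-C6 rises to a double bond, C2-C5 rises to a double bond, O3-C9 rises to a double bond, and C6-C2 drops to a single bond.

The reactant, `N#CCC1=C[C@H](c2ccccc2)OC(=O)C1`, is a cyclic ester with a six-atom ring. With the reacting atoms labelled, the same molecule is `N#CC[C:6]1=[CH:2][C@H:5](c2ccccc2)[O:3][C:9](=O)[CH2:8]1`. Going round the ring, C6 is doubly bonded to C2, C2 is bonded to C5, C5 to the ring oxygen O3, O3 to the carbonyl carbon C9, C9 to the methylene carbon C8, and C8 to C6, which closes the ring. C6 bears a cyanomethyl group, and C2 bears one hydrogen, so the ring double bond has one substituent. C5 is a stereogenic carbon that bears a phenyl group and one hydrogen, and it is the ring carbon attached to O3. C9 bears the carbonyl oxygen, and C8 bears two hydrogens.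

The reaction gives two molecules. C9 leaves with O3 and the carbonyl oxygen as carbon dioxide, `O=C=O`. The four ring carbons C8, C6, C2 and C5 stay connected as the chain of the diene `C=C(/C=C\c1ccccc1)CC#N`, labelled `N#CC[C:6](/[CH:2]=[CH:5]\c1ccccc1)=[CH2:8]`. In the diene, C8 is a methylene end and C6 still bears the cyanomethyl group. C2 still bears its hydrogen, and C5, at the other end of the chain, still bears the phenyl group and its hydrogen. C5 is no longer a stereogenic carbon; the stereogenic unit of the product is the double bond at the phenyl end, drawn in the (Z) form, with the phenyl group and C6 on the same side.

For this reaction's class there is a card, counted over 55 reactions that we computed ourselves; as drawn, each is a retro-hetero-Diels-Alder loss of carbon dioxide from a 3,6-dihydro-2-pyranone to a diene, and each has a path that joins its two ends; all of them are computed here along the path that forms the new stereogenic double bond in the (Z) form, and start from a 3,6-dihydro-2-pyranone with groups at position 6 and on the double bond; this reaction, of which the same holds, is not among them. A barrier counts from the minimum at the reactant end of the path; all energies are electronic, at ωB97M-V/def2-TZVP//B3LYP-D3(BJ)/def2-SVP in the gas phase. Eight of ten barriers of the card lie between 42.1 kcal/mol and 50.2 kcal/mol; the median, 46.4 kcal/mol, is the estimate for this reaction. The card's test on itself: each member is left out in turn and given the median of the others; the mean absolute error is 2.9 kcal/mol, and 31% of the estimates lie within two kcal/mol. Calculated, this reaction's barrier is 45.4 kcal/mol. This barrier lies inside the span in which eight of ten of the card's barriers lie. The estimate is 1.0 kcal/mol too high; this miss is smaller than the card's mean error, 2.9 kcal/mol. At the saddle point, for C8-C9 the card's middle eight tenths run from 1.72 Å to 1.79 Å; the median of all, 1.76 Å, is the estimate; the calculated length, 1.78 Å, lies 0.02 Å from it; for C5-O3 the card's middle eight tenths run from 2.19 Å to 2.29 Å; the median of all, 2.25 Å, is the estimate; the calculated length, 2.31 Å, lies 0.06 Å from it. The saddle point is central, judged by how far the bond changes have come.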